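What can be read off the drawings before any number is asked for? Both members carry the same reacting unit. In `CN[CH:8]([OH:6])[CH:9]=[O:7]` C8 bears H8, the hydroxyl group O6-H6 and the aldehyde carbon C9, whose oxygen is O7. H8 must leave C8 and arrive at C9; H6 must leave O6 and arrive at O7. The whole step for this member is `CN[CH:8]([OH:6])[CH:9]=[O:7]>>CN[C:8](=[O:6])[CH2:9][OH:7]`. The second member, `CC(C)(N)[CH:8]([OH:6])[CH:9]=[O:7]`, has the same atoms in the same places. The one change sits on C8 itself, an atom that gives up a bond: a methylamino group, bound through its nitrogen, against a 2-aminopropan-2-yl group, bound through a carbon with the nitrogen one atom further out.

What would one make of that without a calculation? The forecaster reasoned that C8 takes on positive character as H8 departs with its electron pair. It thought that a nitrogen lone pair directly on C8 would stabilise this centre, and that the amide product would pull the saddle point down as well. The forecaster judged that the remote amino group of the other member could offer no lone pair to C8. It expected the methylamino member to have the lower barrier by a clear margin.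

Before any energy is quoted its convention has to be known: energies are given in electronic energy at ωB97M-V/def2-TZVP//B3LYP-D3(BJ)/def2-SVP in the gas phase, unless something else is named, and a barrier is counted from the minimum at the reactant end of the path. On the question of which member, the blind forecast that the methylamino member would have the lower barrier holds: the barrier in electronic energy above the minimum at the reactant end of the path at ωB97M-V/def2-TZVP//B3LYP-D3(BJ)/def2-SVP in the gas phase for the methylamino member, 35.8 kcal/mol, is lower than that for the 2-aminopropan-2-yl member, 41.5 kcal/mol. For the size of the difference, the barrier in electronic energy above the minimum at the reactant end of the path at ωB97M-V/def2-TZVP//B3LYP-D3(BJ)/def2-SVP in the gas phase of the methylamino member lies 5.7 kcal/mol below that of the 2-aminopropan-2-yl member. The blind forecast of 8.0 kcal/mol for the gap by which the methylamino member would lie below the other, both barriers taken in electronic energy above the minimum at the reactant end of the path at ωB97M-V/def2-TZVP//B3LYP-D3(BJ)/def2-SVP in the gas phase, came out 2.3 kcal/mol too large.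

Where does each step end? In the calculation the reaction energy in electronic energy between the minima at the two ends of the path at ωB97M-V/def2-TZVP//B3LYP-D3(BJ)/def2-SVP in the gas phase for the methylamino member, -18.4 kcal/mol, is lower than that for the 2-aminopropan-2-yl member, -2.2 kcal/mol.

Now the six-membered ring of reacting atoms at each transition state. One definition is needed: by bond order is meant the Wiberg bond order in the IAO basis, at B3LYP-D3(BJ)/def2-SVP. The changed group stands on C8. The bond to ask about at once is C8-H8, and here the two members are about the same in the C8-H8 distance and the share of its change in bond order that C8-H8 has made, all at the transition state. What of the other end of that hydrogen's journey? The optimised structures say that C9-H8 at the transition state of the methylamino member, 1.47 Å, is longer than that bond at the transition state of the 2-aminopropan-2-yl member, 1.32 Å, and the share of its change in bond order that C9-H8 has made at the transition state of the methylamino member, 44%, is smaller than that at the transition state of the 2-aminopropan-2-yl member, 55%.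

Then the proton. On the side it leaves, O6-H6 at the transition state of the methylamino member, 1.01 Å, is shorter than that bond at the transition state of the 2-aminopropan-2-yl member, 1.07 Å, and the share of its change in bond order that O6-H6 has made at the transition state of the methylamino member, 14%, is smaller than that at the transition state of the 2-aminopropan-2-yl member, 27%. On the side it reaches, the share of its change in bond order that O7-H6 has made at the transition state of the 2-aminopropan-2-yl member, 25%, is larger than that at the transition state of the methylamino member, 11%. Within each member the two hydrogens can be set against each other: C9-H8 is further along than O7-H6 at the transition state of the methylamino member, and C9-H8 is further along than O7-H6 at the transition state of the 2-aminopropan-2-yl member.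

And the O7-H6 distance at the transition state, set beside the barrier?

In this pair the lower barrier in electronic energy above the minimum at the reactant end of the path at ωB97M-V/def2-TZVP//B3LYP-D3(BJ)/def2-SVP in the gas phase goes with the longer O7-H6 distance at the transition state.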